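Which bonds have to be made and which broken, label by label, in this step: `C[N-:5][N+:7]#[C:8]c1ccc(F)cc1.N#C/[CH:6]=[CH:4]/C#N>>C[N:5]1[N:7]=[C:8](c2ccc(F)cc2)[C@@H:6](C#N)[C@@H:4]1C#N`? As drawn, from left to right, this step is a 1,3-dipolar cycloaddition of a nitrile imine to an alkene.

Two bonds form, C8-C6 and N5-C4, and you find both new on the product side. Which are broken? None is lost outright: in the drawing, C8-N7 goes from a triple to a double bond, and C6-C4 drops to a single bond.

Now, what is each molecule? On the left you have the nitrile imine, a chain of N5, N7 and C8. N5 carries a methyl group and a formal negative charge, N7 carries a formal positive charge, and C8 carries a phenyl ring with fluorine in the para position. Its partner is an alkene with the double bond between C6 and C4. Each of these two carbons holds one hydrogen and one cyano group, and the two cyano groups stand trans across the double bond.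

What stands on the right? One molecule, with a ring of five atoms: N5, N7, C8, C6 and C4. It has no formal charges. What do the new bonds join? C8-C6 joins the carbon with the aryl ring to a carbon with a cyano group, and N5-C4 joins the nitrogen with the methyl group to the other carbon with a cyano group. C6 and C4 are both stereocentres in the product.

Each reaction energy is taken between the separate, relaxed molecules of the two sides; the geometries come from B3LYP-D3(BJ)/def2-SVP and stay the same at both levels; electronic energies in the gas phase are used throughout. At B3LYP-D3(BJ)/def2-SVP this step's reaction energy is -60.4 kcal/mol; at ωB97M-V/def2-TZVP it is -67.6 kcal/mol; that is a shift of -7.2 kcal/mol. Among the 323 steps counted for this class, the shift has a median of -5.1 kcal/mol, eight of ten from -6.4 kcal/mol to -2.9 kcal/mol; among those counted, this step lies under that span. For a further step of this class, take 5.1 kcal/mol off the value at B3LYP-D3(BJ)/def2-SVP, and the result estimates that step's reaction energy at ωB97M-V/def2-TZVP, with a margin of 2.2 kcal/mol (how far that span reaches from its median); the margin tells how well the one level can stand in for the other in this class, not how accurate either is. For this step the rule yields -60.4 kcal/mol less 5.1 kcal/mol, that is -65.5 kcal/mol; the value computed at ωB97M-V/def2-TZVP is -67.6 kcal/mol, a gap of 2.1 kcal/mol, inside the margin; a step beyond the span's end nearer the median can still lie inside the margin, which is the span's longer side.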